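Student: For the step `O=[N+]([O-])c1cccc(S[C:9]([O:7][CH2:1][CH:2]=[CH2:3])=[S:5])c1>>O=[N+]([O-])c1cccc(S[C:9](=[O:7])[S:5][CH2:3][CH:2]=[CH2:1])c1`, how high is the barrier, and how far have the changing bonds come at the transition state?

Tutor: On seeing these structures, the forecaster reasoned that turning a carbon-sulfur double bond into a carbon-oxygen double bond should be strongly downhill. Let us read the drawing, and then go on with that thought. C9 carries O7, S5 and the sulfur of the nitroaryl thio group. On the left, S5 is joined to C9 by a double bond and O7 by a single bond. O7 bears the allyl chain C1, C2, C3, with the double bond between C2 and C3. On the right, S5 holds C3 and O7 has lost C1. So S5-C3 forms and O7-C1 breaks. C9-O7 rises to a double bond and S5-C9 drops to a single bond. C1-C2 rises to a double bond and C2-C3 drops to a single bond. S5, C9, O7, C1, C2 and C3 make up a ring of six atoms. On this path they lie in a boat: at the saddle point they sit roughly as in the boat form of cyclohexane.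

The step drawn here, read from left to right, is a concerted [3,3] rearrangement of an O-allylic thiono compound to the S-allylic thiolo compound.

The forecaster thought that the arylthio group should draw electrons away from S5 and make it a weaker nucleophile. It expected this to raise the barrier a little. It argued that a boat should cost more than a chair would. The forecaster inferred a value for the barrier from these points. It expected O7-C1 to be stretched moderately at the saddle point. It reasoned that S5-C3 would be long even when fully made and that it should still be long at the saddle point. The forecaster concluded that the transition state would be early, with breaking only partly advanced and formation incomplete in an exergonic step.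

Turn now to the calculation, and to the lengths. Start with the bond that is to break. The path starts from an O7-C1 distance of 1.45 Å at the reactant end of the path and reaches an O7-C1 distance of 1.91 Å at the transition state. The forecast of 1.95 Å for O7-C1 was 0.04 Å too long, which counts as a hit.

Now the bond that is to form. The finished bond has an S5-C3 distance of 1.85 Å at the product end of the path, and the optimised saddle point has an S5-C3 distance of 2.69 Å at the transition state. The forecast of 2.60 Å for S5-C3 was 0.09 Å too short, which counts as a hit.

What kind of path leads through this point? The path has a single stage, and the saddle point carries a single imaginary frequency of 368i cm-1. In that mode, O7-C1 makes up 75% of the stretching of the two forming and breaking bonds in the imaginary mode, and S5-C3 makes up 25% of the stretching of the two forming and breaking bonds in the imaginary mode.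

For a measure of progress we need bond orders. The bond orders are of Wiberg's kind, in the IAO basis and the charges are IAO charges, at B3LYP-D3(BJ)/def2-SVP. The saddle point has a bond order of 0.25 for S5-C3 at the transition state and a bond order of 0.42 for O7-C1. Around C9 stand a bond order of 1.45 for C9-O7 and a bond order of 1.42 for S5-C9. Along the allyl chain stand a bond order of 1.33 for C1-C2 and a bond order of 1.60 for C2-C3. Expressed as progress, S5-C3 stands at 25% of its change in bond order, and O7-C1 stands at 52% of its change in bond order. On average the two forming and breaking bonds stand at 39% of their change in bond order, and along the path S5-C3 lags behind O7-C1. As for where the saddle point stands on the path, the blind forecast that the transition state would be early holds: this is an early transition state.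

Charges come next. At the oxygen, the calculation places O7 with a charge of -0.30 e at the reactant end of the path beside O7 with a charge of -0.38 e at the transition state. At the alkene end of the allyl chain there is C3 with a charge of -0.26 e at the reactant end of the path beside C3 with a charge of -0.18 e at the transition state.

Now the energies. The level is ωB97M-V/def2-TZVP//B3LYP-D3(BJ)/def2-SVP in the gas phase and the energies are given in free energy (harmonic, 1 atm), unless something else is named; a barrier is counted from the reactant at its lowest located minimum. For the whole step there is a -16.3 kcal/mol reaction energy in free energy (harmonic, 1 atm) between the separate, relaxed molecules of the two sides at ωB97M-V/def2-TZVP//B3LYP-D3(BJ)/def2-SVP in the gas phase.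

Two continuum media come next. Going from the gas phase to the SMD (solvation model based on density) continuum model of toluene at B3LYP-D3(BJ)/def2-SVP, in electronic energy, moves the barrier, counted from the reactant at its lowest located minimum, by 0.9 kcal/mol, which counts as about the same. Going from the gas phase to the SMD (solvation model based on density) continuum model of acetonitrile at B3LYP-D3(BJ)/def2-SVP, in electronic energy, lowers the barrier, counted from the reactant at its lowest located minimum, by 1.8 kcal/mol.

That leaves the height of the barrier itself, the first thing you asked. On the geometries optimised at B3LYP-D3(BJ)/def2-SVP, the saddle point's and those of the minima on both sides, the barrier in free energy (harmonic, 1 atm) above the reactant at its lowest located minimum in the gas phase comes to 22.5 kcal/mol at B3LYP-D3(BJ)/def2-SVP, 21.3 kcal/mol at B3LYP-D3(BJ)/6-31G(d), 28.8 kcal/mol at M06-2X/6-31G(d), 28.0 kcal/mol at ωB97X-D/def2-TZVP and 27.9 kcal/mol at ωB97M-V/def2-TZVP. The blind forecast of 29.0 kcal/mol for the barrier in free energy (harmonic, 1 atm) above the reactant at its lowest located minimum at ωB97M-V/def2-TZVP//B3LYP-D3(BJ)/def2-SVP in the gas phase was 1.1 kcal/mol too high, which counts as a hit.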